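Question: in the step `C1C[O:9][CH:8]([CH3:5])[O:3]1>>C1C[O:9][C-:8]=[O+:3]1.[CH4:5]`, which bonds change between the named atoms, and what barrier belongs to this step? On C8 of the reactant `C1C[O:9][CH:8]([CH3:5])[O:3]1` sit four groups as drawn: the hydrogen H8, the methyl group with its carbon C5, and the two ring oxygens O3 and O9. The step turns this reactant into the ring compound `C1C[O:9][C-:8]=[O+:3]1` and methane, `[CH4:5]`. What is called its class here: steps of two public data sets, computed anew, whose bonds form, break and change in order between the same elements and in the same pattern as this one's.

The molecule has a five-membered ring made of C8, O3, O9 and two methylene carbons. Each oxygen is bonded to C8 and to one methylene carbon, and the two methylene carbons are bonded to each other. These two carbons carry no labels, and none of their bonds is among those that change. C5 carries three hydrogens of its own and is bonded to C8, the one carbon in the molecule that bears two oxygens.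

Three bonds are made or lost in this step. C8-H8 breaks, C5-C8 breaks, and C5-H8 forms, so H8 and the methyl group leave the ring as one molecule of methane, in which C5 bears four hydrogens. In the ring left behind, C8-O3 rises to a double bond. O3 now bears a formal positive charge, and C8 bears a formal negative charge and is bonded to O3 and O9 alone. The five-membered ring stays intact. At the saddle point, the three atoms C5, H8 and C8 make up a ring, and C8-O3 and C8-O9 lie outside it.

The geometries come from B3LYP-D3(BJ)/def2-SVP; the barriers, electronic energies in the gas phase, count from the minimum at the reactant end of the path. From B3LYP/def2-SVP to B3LYP-D3(BJ)/def2-SVP this step's barrier goes from 80.5 kcal/mol to 80.0 kcal/mol: by -0.5 kcal/mol. In its class, 223 steps computed alike, the same change comes to -0.3 kcal/mol in the median and to between -0.6 kcal/mol and +0.2 kcal/mol in eight of ten: this step lies inside that span. Between B3LYP/def2-SVP and B3LYP-D3(BJ)/def2-SVP the class's median move is small, -0.3 kcal/mol: on a next step of this class computed alike it is the allowance that counts: 0.5 kcal/mol around the barrier at B3LYP/def2-SVP with the median added, as in eight of ten or more of these steps. This step's own sum, 80.2 kcal/mol, misses its barrier at B3LYP-D3(BJ)/def2-SVP by 0.2 kcal/mol: within the allowance; with nothing added the two barriers lie 0.5 kcal/mol apart; this step is one of the 223 steps counted.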